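Exam question: starting from the drawn structures, describe how the step `FC(F)(F)[C:9]#[N+:5][O-:8].FC(F)(F)Oc1ccc([C:2]#[N:7])cc1>>FC(F)(F)Oc1ccc(-[c:2]2[o:8][n:5][c:9](C(F)(F)F)[n:7]2)cc1` runs, from its bonds to its barrier and its end point.

How much does it cost to join these two molecules into one five-membered ring, and by what path?

The step drawn here, read from left to right, is a 1,3-dipolar cycloaddition of a nitrile oxide to a nitrile.

Partner A is `[O-:8][N+:5]#[C:9]C(F)(F)F`, which bears N5, O8 and C9, and partner B is `[N:7]#[C:2]c1ccc(OC(F)(F)F)cc1`, which bears C2 and N7. In partner A, C9 carries the trifluoromethyl group and is joined by a triple bond to N5; N5 bears a formal plus charge and is bonded to O8, which bears a formal minus charge. In partner B, C2 sits on the benzene ring, para to the trifluoromethoxy group, and is joined by a triple bond to N7.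

Two bonds form: C9-N7 closes one side of the ring and O8-C2 the other. The drawing shows no bond that breaks; C9-N5 and N7-C2, triple bonds in the partners, stay in the new ring as links between neighbouring ring atoms. The trifluoromethyl group ends up on C9 and the benzene ring on C2.

Three things are open. Do the new bonds grow in one passage, or does an intermediate stand between the ends? How far has each come at the saddle point? Which way does charge move, and what does each partner pay to reach that shape?

Along the path the bonds change in one stage. The optimised saddle point has lengths of 1.94 Å for C9-N7 and 2.54 Å for O8-C2 at the transition state, and it carries a single imaginary frequency of 424i cm-1. In the finished ring the calculation has C9-N7 at 1.36 Å at the product end of the path and O8-C2 at 1.35 Å.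

By bond order is meant the Wiberg bond order in the IAO basis, by charge the IAO charge, at B3LYP-D3(BJ)/def2-SVP. The two new links stand at C9-N7 with a bond order of 0.35 at the transition state and O8-C2 with a bond order of 0.15. Of the bonds already present, the saddle point has N5-O8 with a bond order of 1.40, C9-N5 with a bond order of 2.08 and N7-C2 with a bond order of 2.58. C9-N7 has made 28% of its change in bond order, and O8-C2 has made 13% of its change in bond order. Along the path O8-C2 lags behind C9-N7. The two forming bonds have made 21% of their change in bond order on average at the transition state, and the saddle point is early.

Now the direction of electron flow. The gap from the HOMO of partner A to the LUMO of partner B at B3LYP-D3(BJ)/def2-SVP, 6.5 eV, and the gap from the HOMO of partner B to the LUMO of partner A at B3LYP-D3(BJ)/def2-SVP, 6.4 eV, are about the same. In the saddle point itself, partner B has given up 0.09 e of charge at the transition state, and partner A has taken up 0.09 e of charge at the transition state.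

Next come the energies. Unless something else is named, an energy here is an electronic energy at ωB97M-V/def2-TZVP on geometries from B3LYP-D3(BJ)/def2-SVP in the gas phase, and a barrier is counted from the separated molecules. How high is the climb? The calculation arrives at a barrier in electronic energy above the separated molecules at ωB97M-V/def2-TZVP//B3LYP-D3(BJ)/def2-SVP in the gas phase that comes to 13.3 kcal/mol.

What does each partner pay for its shape at the saddle point? At the level of the geometries, the 19.6 kcal/mol of electronic energy to distort partner A, the 2.4 kcal/mol of electronic energy to distort partner B and the electronic interaction energy of -12.5 kcal/mol between them add up to the barrier of 9.5 kcal/mol in electronic energy above the separated molecules at B3LYP-D3(BJ)/def2-SVP in the gas phase.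

Where does the step end? The finished ring lies at a reaction energy of -65.3 kcal/mol in electronic energy between the separate, relaxed molecules of the two sides at ωB97M-V/def2-TZVP//B3LYP-D3(BJ)/def2-SVP in the gas phase.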